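`C[C:8](=[O:5])[CH:3]=[C:7]=[O:9].C[C:1](CF)=[O:6]`

Groups at the reacting atoms, as drawn: a methyl group on C8, one hydrogen on C3, a methyl group and a fluoromethyl group on C1, in `C[C:8](=[O:5])[CH:3]=[C:7]=[O:9].C[C:1](CF)=[O:6]>>C[C:8]1=[CH:3][C:7](=[O:9])[O:6][C@@:1](C)(CF)[O:5]1`. As drawn, from left to right, this step is a [4+2] cycloaddition of an alpha-oxoketene with a carbonyl compound to a 1,3-dioxin-4-one. On the left, `C[C:8](=[O:5])[CH:3]=[C:7]=[O:9]` is the alpha-oxoketene: C8 holds O5 by a double bond and links through C3 to C7, the ketene carbon, which is double-bonded to both C3 and O9. Its partner `C[C:1](=[O:6])CF` is a ketone, with O6 double-bonded to C1. On the right stands a single molecule, `C[C:8]1=[CH:3][C:7](=[O:9])[O:6][C@@:1](C)(CF)[O:5]1`, with a six-membered ring of four carbons and two oxygens. The new bonds are O5-C1 and C7-O6, one at each end of the partner's carbonyl group. No pair of atoms loses its bond outright in the drawing. O5-C8 drops to a single bond, C3-C7 drops to a single bond, and C1-O6 drops to a single bond. C8-C3 rises to a double bond. C7, with O9 and O6, makes an ester group in the ring. C1 now carries the ring oxygens O5 and O6 beside its methyl and fluoromethyl groups: four different substituents, drawn as one configuration. All energies are electronic energies in the gas phase; the geometries come from B3LYP-D3(BJ)/def2-SVP and stay the same at both levels; reaction energies are differences between the separate, relaxed molecules of the two sides. The reaction energy of this step is -31.7 kcal/mol at M06-2X/def2-TZVP, -29.8 kcal/mol at ωB97M-V/def2-TZVP: a shift of +1.9 kcal/mol. Within the class, over 473 counted steps, the shift has its median at +1.9 kcal/mol; +1.2 kcal/mol to +2.5 kcal/mol holds eight of ten; this step, one of those counted, lies inside that span. For a further step of this class, add 1.9 kcal/mol to the value at M06-2X/def2-TZVP, and the result estimates its reaction energy at ωB97M-V/def2-TZVP; the margin is 0.7 kcal/mol (how far the span above reaches from its median); the margin is on the shift between the two levels alone, not on how accurate either level is. Worked on this step, -31.7 kcal/mol plus 1.9 kcal/mol makes -29.8 kcal/mol: the value at ωB97M-V/def2-TZVP, to the tenth.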